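`COc1ccc[c:3]([B-:1]2([N:8](C)[Cl:6])OCCO2)c1`

The anion on the left holds a five-membered ring of boron, two oxygens and two carbons. That boron is B1, and it carries a formal negative charge. B1 also bears the aryl carbon C3 and the nitrogen N8. N8 bears a methyl group and the chlorine Cl6. The aromatic ring of C3 has a methoxy group meta to C3.

What happens to these groups? Drawn in full, the reaction is `COc1ccc[c:3]([B-:1]2([N:8](C)[Cl:6])OCCO2)c1>>COc1ccc[c:3]([N:8](C)[B:1]2OCCO2)c1.[Cl-:6]`. The step drawn here, read from left to right, is a shift of carbon from boron to nitrogen with loss of chloride. Three bonds change: C3-N8 forms, while C3-B1 and N8-Cl6 break. On the right, N8 carries C3 and B1. B1 has three neighbours and no formal charge, and chloride stands free with its negative charge.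

What should such a step cost? The forecaster reasoned that an aryl ring would migrate well and that the weak nitrogen-chlorine bond would break easily. It expected chloride to be a good leaving group in a polar, ether-like continuum. It also expected the loss of negative charge on boron to help the shift along.

How much energy should come free? The forecaster expected a strong carbon-nitrogen bond and a strengthened boron-nitrogen bond to replace a weak nitrogen-chlorine bond and a carbon-boron bond. It reasoned that relief of the borate charge and solvation of chloride would help further.

How high is the barrier? What follows is electronic energy at ωB97M-V/def2-TZVP on geometries from B3LYP-D3(BJ)/ma-def2-SVP (with p functions on hydrogen) in a conductor-like polarizable continuum model of tetrahydrofuran, with each barrier counted from the reactant at its lowest located minimum, wherever nothing else is named; the geometries were optimised in that medium too. The calculation gives a 21.0 kcal/mol barrier in electronic energy above the reactant at its lowest located minimum at ωB97M-V/def2-TZVP//B3LYP-D3(BJ)/ma-def2-SVP (with p functions on hydrogen) in a conductor-like polarizable continuum model of tetrahydrofuran. The blind forecast of 13.0 kcal/mol for the barrier in electronic energy above the reactant at its lowest located minimum at ωB97M-V/def2-TZVP//B3LYP-D3(BJ)/ma-def2-SVP (with p functions on hydrogen) in a conductor-like polarizable continuum model of tetrahydrofuran came out 8.0 kcal/mol too low.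

Does that number survive a change in the kind of energy? The first correction brings a 19.9 kcal/mol barrier in electronic energy with zero-point energy above the reactant at its lowest located minimum at ωB97M-V/def2-TZVP//B3LYP-D3(BJ)/ma-def2-SVP (with p functions on hydrogen) in a conductor-like polarizable continuum model of tetrahydrofuran. Enthalpy comes next, with a 20.1 kcal/mol barrier in enthalpy above the reactant at its lowest located minimum at ωB97M-V/def2-TZVP//B3LYP-D3(BJ)/ma-def2-SVP (with p functions on hydrogen) in a conductor-like polarizable continuum model of tetrahydrofuran. The free energy of activation is the gap in free energy between the reactant and the saddle point, the quantity that enters the rate constant of the step. Here the saddle point stands at a 19.7 kcal/mol barrier in free energy (harmonic, 1 atm) above the reactant at its lowest located minimum at ωB97M-V/def2-TZVP//B3LYP-D3(BJ)/ma-def2-SVP (with p functions on hydrogen) in a conductor-like polarizable continuum model of tetrahydrofuran. A different handling of the soft vibrations gives a 19.7 kcal/mol barrier in free energy (low modes after Grimme, 1 atm) above the reactant at its lowest located minimum at ωB97M-V/def2-TZVP//B3LYP-D3(BJ)/ma-def2-SVP (with p functions on hydrogen) in a conductor-like polarizable continuum model of tetrahydrofuran. A change of standard state gives a 19.7 kcal/mol barrier in free energy (harmonic, 1 M) above the reactant at its lowest located minimum at ωB97M-V/def2-TZVP//B3LYP-D3(BJ)/ma-def2-SVP (with p functions on hydrogen) in a conductor-like polarizable continuum model of tetrahydrofuran, and both changes at once give a 19.7 kcal/mol barrier in free energy (low modes after Grimme, 1 M) above the reactant at its lowest located minimum at ωB97M-V/def2-TZVP//B3LYP-D3(BJ)/ma-def2-SVP (with p functions on hydrogen) in a conductor-like polarizable continuum model of tetrahydrofuran.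

What does the choice of functional do? Keeping the structures of the saddle point and of the minima on both sides as B3LYP-D3(BJ)/ma-def2-SVP (with p functions on hydrogen) gave them, the barrier in electronic energy above the reactant at its lowest located minimum in a conductor-like polarizable continuum model of tetrahydrofuran is 10.8 kcal/mol at B3LYP-D3(BJ)/ma-def2-SVP (with p functions on hydrogen), 21.9 kcal/mol at M06-2X/def2-TZVP, 17.3 kcal/mol at PBE0-D3(BJ)/def2-TZVP, 19.5 kcal/mol at ωB97X-D/def2-TZVP and 21.0 kcal/mol at ωB97M-V/def2-TZVP.

And what does the continuum do? Going from the gas phase to a conductor-like polarizable continuum model of tetrahydrofuran at B3LYP-D3(BJ)/ma-def2-SVP (with p functions on hydrogen), both on the geometries optimised in a conductor-like polarizable continuum model of tetrahydrofuran, in electronic energy, lowers the barrier, counted from the reactant at its lowest located minimum, by 5.9 kcal/mol. Next, going from the gas phase to a conductor-like polarizable continuum model of dichloromethane at B3LYP-D3(BJ)/ma-def2-SVP (with p functions on hydrogen), both on the geometries optimised in a conductor-like polarizable continuum model of tetrahydrofuran, in electronic energy, lowers the barrier, counted from the reactant at its lowest located minimum, by 6.2 kcal/mol. Finally, going from the gas phase to a conductor-like polarizable continuum model of water at B3LYP-D3(BJ)/ma-def2-SVP (with p functions on hydrogen), both on the geometries optimised in a conductor-like polarizable continuum model of tetrahydrofuran, in electronic energy, lowers the barrier, counted from the reactant at its lowest located minimum, by 7.2 kcal/mol.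

Where does the step lead? The path ends on a -67.7 kcal/mol reaction energy in electronic energy between the minima at the two ends of the path at ωB97M-V/def2-TZVP//B3LYP-D3(BJ)/ma-def2-SVP (with p functions on hydrogen) in a conductor-like polarizable continuum model of tetrahydrofuran. The geometry's own functional gives a -75.8 kcal/mol reaction energy in electronic energy between the minima at the two ends of the path at B3LYP-D3(BJ)/ma-def2-SVP (with p functions on hydrogen) in a conductor-like polarizable continuum model of tetrahydrofuran. The separated products come in at a -62.5 kcal/mol reaction energy in electronic energy between the separate, relaxed molecules of the two sides at ωB97M-V/def2-TZVP//B3LYP-D3(BJ)/ma-def2-SVP (with p functions on hydrogen) in a conductor-like polarizable continuum model of tetrahydrofuran. The blind forecast of -50.0 kcal/mol for the reaction energy in electronic energy between the separate, relaxed molecules of the two sides at ωB97M-V/def2-TZVP//B3LYP-D3(BJ)/ma-def2-SVP (with p functions on hydrogen) in a conductor-like polarizable continuum model of tetrahydrofuran came out 12.5 kcal/mol too high.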